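Which bonds change in the step `O=[C:4](C/[N:5]=[CH:7]/O)[NH2:1]>>O=[C:4]1C[N:5]1[CH:7](O)[NH2:1]`, and how high is its barrier? The reactant is a single open chain. N1 is the amino nitrogen of a primary amide, and C4 is the carbonyl carbon of that amide. A methylene group joins C4 to N5, and N5 stands in a carbon-nitrogen double bond to C7, which bears a hydroxyl group and one hydrogen. What changes in this step is this: two carbon-nitrogen bonds form, a carbon-nitrogen bond breaks and a carbon-nitrogen double bond becomes a single bond; the class of this step holds steps that start from one molecule, taken from a public data set and computed anew, that share one pattern of such changes with it. The sorting looks at the changing bonds and at which of them share an atom, at nothing beyond in the molecule; the members hold up to 10 non-hydrogen atoms. In the chain, the methylene carbon lies between C4 and N5, and N1 and C7 stand at the two ends. C4-N1 breaks, and N1-C7 forms, a new bond from the amino nitrogen to the carbon that bears the hydroxyl group. C4-N5 forms, a new bond from the carbonyl carbon to the nitrogen. C7-N5 drops to a single bond. At the saddle point, N1, C4, N5 and C7 form a ring of four atoms. New in the product is a three-membered ring of C4, N5 and the methylene carbon, with the carbonyl oxygen on C4. N5, the ring nitrogen, bears C7, and C7 now carries the amino group, the hydroxyl group and one hydrogen. The two barriers are taken from the minimum at the reactant end of the path; one level serves throughout, B3LYP-D3(BJ)/def2-SVP in the gas phase, for geometries and harmonic frequencies too; in this class one molecule passes through the saddle point. To the electronic barrier is added the change in zero-point energy, the energy that a molecule's vibrations keep even at absolute zero. With zero-point energy the barrier of this step reads 70.1 kcal/mol, in electronic energy 71.1 kcal/mol: they differ by the correction, -1.0 kcal/mol. 97 steps of the class are counted: their median correction is -1.9 kcal/mol, and four of five run from -3.4 kcal/mol to -1.0 kcal/mol; this step's correction lies at the upper end of that range. On a further step of the class take 1.9 kcal/mol off the electronic barrier and keep a margin of 1.5 kcal/mol: that held in at least four of five counted steps. Here: 69.2 kcal/mol with the median correction, 70.1 kcal/mol by the calculation: 0.9 kcal/mol apart, inside the margin.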